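`CC(C)Cc1cccc[c:1]1-[c:2]1[n:4][o:3][c:6](=O)[o:9]1`

C1 is the benzene ring carbon that carries the heterocycle, through C2. The ring carbon right beside C1 carries an isobutyl group, joined through its methylene end, and the other neighbour of C1 bears a hydrogen. The whole step as drawn: `CC(C)Cc1cccc[c:1]1-[c:2]1[n:4][o:3][c:6](=O)[o:9]1>>CC(C)Cc1cccc[c:1]1[N:4]=[C:2]=[O:9].O=[C:6]=[O:3]`. The step drawn here, read from left to right, is a loss of carbon dioxide from a dioxazolone to an isocyanate (the Lossen type).

Notes on the heterocycle. It is a five-membered ring. Its atoms run C2, N4, O3, C6, O9 and back to C2. C2 is the ring atom bonded to the benzene ring, and it bears nothing else outside the heterocycle. N4 bears no substituent at all: its partners are C2 and O3. C6 is bonded to three oxygens, namely O3 and O9 in the ring and an unlabelled carbonyl oxygen outside it.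

Now the bond changes. Three bonds break: C1-C2, N4-O3 and C6-O9. One bond forms: C1-N4. So the benzene ring leaves C2 and is attached at N4, the neighbouring ring atom, through the same carbon C1. Breaking N4-O3 and C6-O9 takes the heterocycle apart and leaves two molecules. C2-O9 rises to a double bond. O3-C6 rises to a double bond as well.

New in the isocyanate: N4 bears the benzene ring, and C2 is bonded to just N4 and O9 in the cumulated unit. New in the carbon dioxide: C6 bears O3 and the unlabelled oxygen, and nothing else. The isobutyl group stays on its own ring carbon throughout, and no bond of it is touched.

Geometries from B3LYP-D3(BJ)/def2-SVP; on them electronic energies in the gas phase, barriers from the reactant at its lowest located minimum. 39.2 kcal/mol at B3LYP-D3(BJ)/def2-SVP, 42.7 kcal/mol at ωB97M-V/def2-TZVP: this step's barrier moves by +3.5 kcal/mol between the two. Eight of ten of the 132 steps of its class computed alike show a move between +2.7 kcal/mol and +4.7 kcal/mol, with a median of +3.4 kcal/mol: this step lies inside that span. For a next step of this class computed alike: add the class's median to the barrier at B3LYP-D3(BJ)/def2-SVP and allow for 1.3 kcal/mol: so near the sum came to the barrier at ωB97M-V/def2-TZVP in eight of ten or more of these steps. Tried on this step: 42.6 kcal/mol expected, 42.7 kcal/mol found at ωB97M-V/def2-TZVP: off by 0.1 kcal/mol, inside the allowance.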